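Groups at the reacting atoms in this step, `C[C:2](=O)[C@H:1]1[CH2:6][C@H:8]1C>>C[C:2](=O)[C@H:8](C)[CH:1]=[CH2:6]`: on the reactant side an acetyl group sits on C1, with C2 as its carbonyl carbon, and a methyl group sits on the neighbouring ring carbon C8. The steps of its class are taken from two public data sets and computed anew: those in which the same pattern of bonds between the same elements forms, breaks and changes in order.

The reactant `C[C:2](=O)[C@H:1]1[CH2:6][C@H:8]1C` is a ketone built on a cyclopropane, and C1, C6 and C8 make up its three-membered ring. C1 bears the acetyl group and one hydrogen. C8 bears the methyl group and one hydrogen. C6 is the methylene carbon of the ring and carries no substituent. C1 and C8 are both drawn as stereocentres. C2 keeps its oxygen and its methyl group through the step, and the carbon-oxygen bond stands outside the changes.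

Now the changes, all in the same step. C1-C2 breaks, which takes the acetyl group off C1. C8-C6 breaks as well, which opens the ring. C8-C2 forms, which puts the acetyl group on C8. C1-C6 rises to a double bond. The bond between the two substituted ring carbons stays single in both drawings. At the saddle point the reacting atoms form a ring of four atoms.

The product `[CH2:6]=[CH:1][C@@H:8](C)[C:2](C)=O` is an open-chain ketone and an isomer of the reactant, with a terminal vinyl group as its new feature. C8 now bears the acetyl group, the methyl group, one hydrogen and that vinyl group, and it is drawn as a stereocentre here too.

Geometries from B3LYP-D3(BJ)/def2-SVP; on them electronic energies in the gas phase, barriers from the minimum at the reactant end of the path. -0.4 kcal/mol: by so much this step's barrier moves from M06-2X/def2-TZVP, 83.4 kcal/mol, to ωB97M-V/def2-TZVP, 83.0 kcal/mol. Its class, 413 steps computed alike, has a median of +0.6 kcal/mol for that change, with eight of ten from -0.9 kcal/mol to +1.7 kcal/mol: this step lies inside that span. A next step of this class computed alike: its barrier at M06-2X/def2-TZVP plus the class's median, give or take 1.5 kcal/mol, is what to expect at ωB97M-V/def2-TZVP: it held in eight of ten or more of these steps. On this step itself 83.4 kcal/mol with the median added gives 84.0 kcal/mol, 1.0 kcal/mol from the 83.0 kcal/mol at ωB97M-V/def2-TZVP: within that allowance; taken as it is, the barrier at M06-2X/def2-TZVP misses that at ωB97M-V/def2-TZVP by 0.4 kcal/mol; this step is itself among the 413 steps counted.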